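`[BH3-:9][NH3+:5].COc1cccc([C:7](C(F)(F)F)=[O:3])c1>>[BH2:9][NH2:5].COc1cccc([C@@H:7](C(F)(F)F)[OH:3])c1`

`[BH3-:9][NH3+:5].FC(F)(F)[C:7](c1ccoc1)=[O:3]>>[BH2:9][NH2:5].FC(F)(F)[C@H:7](c1ccoc1)[OH:3]`

One class holds both reactions shown: taken from left to right as drawn, either one is a transfer of two hydrogens from an amine borane to a carbonyl group.

The single change between the two structures is the ring group on C7: the 3-methoxyphenyl member has a ring of six carbons there, with the methoxy group one ring carbon away from the ring carbon bonded to C7, and the 3-furyl member has a ring of five atoms, four carbons and one oxygen, with one ring carbon between that oxygen and the ring carbon bonded to C7. Everything else in the drawing is common to both members, so one account does for the pair. Left-hand side: the amine borane, H9 on B9 and H5 on N5, formal minus on B9 and formal plus on N5, next to a ketone whose C7 carries the trifluoromethyl group and a double bond to O3. Right-hand side: the aminoborane, with B9 and N5 uncharged as drawn, next to an alcohol. New on the right: H5-O3 and H9-C7. Gone from the left: H5-N5 and B9-H9. C7-O3 drops to a single bond. Where the changed group sits: on C7 on both sides, which is directly on an atom whose bonds change, with O3 one bond away from C7. B9 and N5 belong to the other molecule on each side, apart from the group.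

Right-hand side less left-hand side, taken between the separate, relaxed molecules of the two sides: that is either member's reaction energy; the four reaction energies are electronic energies, computed at B3LYP-D3(BJ)/def2-SVP; lower means further towards the negative; at 1.0 kcal/mol or less apart, two reaction energies are too close to call; structures are not part of the comparison: reactants and products are the gas-phase ones in both media.

In the gas phase the reaction energy of the 3-methoxyphenyl member is -23.2 kcal/mol and that of the 3-furyl member -22.0 kcal/mol; the two differ by 1.2 kcal/mol, with the 3-methoxyphenyl member the lower.

The reaction energies in a conductor-like polarizable continuum model of acetonitrile are -14.1 kcal/mol (the 3-methoxyphenyl member) and -12.3 kcal/mol (the 3-furyl member): the 3-methoxyphenyl member is lower in reaction energy by 1.8 kcal/mol.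

The 3-furyl member's reaction energy less the 3-methoxyphenyl member's equals the energy of an exchange on paper, in which the 3-furyl member's reaction runs forwards and the 3-methoxyphenyl member's backwards.

The 3-methoxyphenyl member's reaction energy shifts by +9.1 kcal/mol between the gas phase and the conductor-like model of acetonitrile; the 3-furyl member's shifts by +9.7 kcal/mol; with its sign, the difference is +1.2 kcal/mol before and +1.8 kcal/mol after the change, 0.6 kcal/mol apart.

From 249 reactions of this class 271 pairs were formed and counted: this change of medium shifts a reaction energy by 10.4 kcal/mol and the difference within a pair by 0.6 kcal/mol, median sizes; in eight pairs out of ten the difference changes by at most 1.3 kcal/mol; 198 pairs can be ranked in the gas phase, and in the conductor-like model of acetonitrile the ranking is unchanged in 183, reversed in 1 and lost, as too close, in 14; that count includes this pair.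

If the pair is a new one of this class, the difference in the gas phase serves as the estimate in the conductor-like model of acetonitrile, to within 1.3 kcal/mol eight times out of ten; the ranking is kept in 183 of 198 ranked pairs; the 0.6 kcal/mol of a difference compares with 10.4 kcal/mol for a reaction energy on its own: at least double; the 1.3 kcal/mol reflects how the differences scatter, not how accurate the continuum model is.

Carried over unchanged, this pair's difference would be off by 0.6 kcal/mol, within the 1.3 kcal/mol allowed; the 3-methoxyphenyl member stays the lower member, in the gas phase and in the conductor-like model of acetonitrile.

How often such an estimate holds was counted on some computed cases of the class; for further cases it may hold less often.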